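Let us start with what is drawn on the board. In `C[C@:1](N)([OH:4])[CH2:7][CH:5]=O` the carbon C1 carries an amino group, the hydroxyl oxygen O4, a methyl group and the methylene C7, and C7 is joined to the aldehyde carbon C5. The second reactant, `N[C@@H:1]([OH:4])[CH2:7][CH:5]=O`, has a hydrogen on C1 where the methyl group was. We have changed nothing else. The varied group sits directly on a reacting atom. As drawn, C1-O4 breaks, C5-O4 forms, C7-C5 breaks, and C1-C7 rises to a double bond, the four reacting atoms making a four-membered ring at the transition state. The products are an enamine and `O=CO`.

From the structures alone, the forecaster reasoned that C1 would take on positive character as the oxygen leaves. It thought that a methyl group should stabilise such a carbon. The forecaster argued that the emerging double bond would also gain from the added substituent. One would therefore expect the methyl member to have the easier climb, by a moderate gap.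

Before we write any energy on the board, the convention: barriers are counted from the minimum at the reactant end of the path; unless something else is named they are given in electronic energy, in the gas phase, at ωB97M-V/def2-TZVP//B3LYP-D3(BJ)/def2-SVP. On the two barriers, the blind forecast that the methyl member would have the lower barrier holds: the barrier in electronic energy above the minimum at the reactant end of the path at ωB97M-V/def2-TZVP//B3LYP-D3(BJ)/def2-SVP in the gas phase for the methyl member, 43.8 kcal/mol, is lower than that for the hydrogen member, 46.5 kcal/mol. The calculation gives the difference directly: the barrier in electronic energy above the minimum at the reactant end of the path at ωB97M-V/def2-TZVP//B3LYP-D3(BJ)/def2-SVP in the gas phase of the methyl member lies 2.7 kcal/mol below that of the hydrogen member. On the size of the gap, the blind forecast of 3.0 kcal/mol for the gap by which the methyl member would lie below the other, both barriers taken in electronic energy above the minimum at the reactant end of the path at ωB97M-V/def2-TZVP//B3LYP-D3(BJ)/def2-SVP in the gas phase, came out 0.3 kcal/mol too large, which counts as a hit.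

Now we look at the two transition states, and for that we need a second convention: bond orders are Wiberg bond orders in the IAO basis and charges are IAO charges, at B3LYP-D3(BJ)/def2-SVP. The group stands on C1. We ask about its bond to oxygen in each member. In the calculation C1-O4 is further along than C7-C5 at the transition state of the methyl member, and at the transition state of the methyl member, C7-C5 is less advanced than C5-O4. Turning to the hydrogen member, C1-O4 is further along than C7-C5 at the transition state of the hydrogen member, and C1-O4 is further along than C5-O4 at the transition state of the hydrogen member. As for the place on the path, the transition state is central in both members. Side by side, the two members are about the same in the share of its change in bond order that C5-O4 has made, the share of its change in bond order that C7-C5 has made, the share of its change in bond order that C1-O4 has made, the charge on C5 and the charge on C7, all at the transition state. What about the charges at the two ends of the leaving bond? The calculation finds that the charge on C1 at the transition state of the methyl member, 0.32 e, is more positive than that at the transition state of the hydrogen member, 0.16 e. For the oxygen it finds that the charge on O4 at the transition state of the methyl member, -0.65 e, is more negative than that at the transition state of the hydrogen member, -0.62 e. We close with where each step ends: the reaction energy in electronic energy between the minima at the two ends of the path at ωB97M-V/def2-TZVP//B3LYP-D3(BJ)/def2-SVP in the gas phase for the hydrogen member, -5.6 kcal/mol, is lower than that for the methyl member, 0.3 kcal/mol.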